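`C[N+:6]([B-:7](F)(F)[CH2:9][C:2](c1ccccc1F)=[CH2:8])=[CH2:5]`

Read the drawing atom by atom. B7 carries two fluorines, the nitrogen N6 and the methylene carbon C9. N6 carries a methyl group and is double-bonded to C5, a methylene end. The formal positive charge sits on N6 and the formal negative charge on B7. C9 is joined to C2, and C2 bears a fluorophenyl group and a second methylene end, C8. C2 is the middle carbon of the allyl unit, with C9 and C8 as its two ends, and N6 stands between B7 and C5.

The whole change as drawn is `C[N+:6]([B-:7](F)(F)[CH2:9][C:2](c1ccccc1F)=[CH2:8])=[CH2:5]>>C[N:6]([B:7](F)F)[CH2:5][CH2:8][C:2](c1ccccc1F)=[CH2:9]`. As drawn, from left to right, this step is a transfer of the allyl group from boron to the imine carbon within the adduct of an allylborane with an imine, over a ring of six, giving an aminoborane.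

The drawing fixes the bookkeeping. C8-C5 forms, joining the allyl end that is not on boron to the imine carbon, and C9-B7 breaks. C2-C9 rises to a double bond, C8-C2 drops to a single bond, and N6-C5 drops to a single bond. C5, N6, B7, C9, C2 and C8 are the six atoms of the ring. On the right-hand side the chain runs N6, C5, C8, C2, with C9 as the new methylene end on C2. B7 has three neighbours there, its two fluorines and N6, and the formal charges are gone. The fluorophenyl group stays on C2, the methyl group stays on N6, and the fluorines stay on B7.

The drawing leaves two things open: the height of the climb and where its top lies. For the numbers that come next, here the level is B3LYP-D3(BJ)/def2-SVP in the gas phase, energies are told in electronic energy and a barrier is measured from the minimum at the reactant end of the path, save where something else is named. Also, by bond order is meant the Wiberg bond order in the IAO basis.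

Watch C8 and C5, then C9 and B7. 1% into the stretch of the path in which the bonds change, the electronic energy at B3LYP-D3(BJ)/def2-SVP in the gas phase stands at 4.6 kcal/mol above the minimum at the reactant end of the path; C8-C5 is 2.78 Å long (bond order 0.05), C9-B7 is 1.67 Å long (0.82).

Where does the transition state lie? The transition state comes at 48% of the stretch of the path in which the bonds change.

How far have the bond changes come at that saddle point? Judged by how far the bond changes have come at the transition state, 41% on average (under 40% early, over 60% late), the transition state is central; the per cent of the stretch says where it lies on the way, which is another measure.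

How high is the climb? The calculation gives a barrier of 12.4 kcal/mol in electronic energy above the minimum at the reactant end of the path at B3LYP-D3(BJ)/def2-SVP in the gas phase. Beside it stands a barrier of 16.9 kcal/mol in electronic energy above the minimum at the reactant end of the path at ωB97M-V/def2-TZVP//B3LYP-D3(BJ)/def2-SVP in the gas phase. Along the path the bonds change in one stage.

Back to C8 and C5, then C9 and B7. 50% into the stretch of the path in which the bonds change, the electronic energy at B3LYP-D3(BJ)/def2-SVP in the gas phase stands at 12.4 kcal/mol above the minimum at the reactant end of the path; C8-C5 is 2.07 Å long (bond order 0.48), C9-B7 is 1.87 Å long (0.55). From the point at 50% of that stretch the energy has 32.7 kcal/mol yet to fall to the minimum at the product end of the path. The step comes out with a reaction energy that comes to -20.3 kcal/mol in electronic energy between the minima at the two ends of the path at B3LYP-D3(BJ)/def2-SVP in the gas phase. The transition state computed for this step is a boat; the chair lies lower in energy.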